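Take the step as drawn and ask what sits on the reacting atoms: `C/[N:4]=[N+:9](\C)[N-:6]C(=O)C(F)(F)F.C[Se][CH:5]=[CH2:1]>>C[Se][C@@H:5]1[N:4](C)[N:9](C)[N:6](C(=O)C(F)(F)F)[CH2:1]1`. As drawn, from left to right, this step is a 1,3-dipolar cycloaddition of an azimine to an alkene.

On the left you have two molecules. What is the azimine? It is a chain of three nitrogens, N4, N9 and N6. N4 carries a methyl group and is joined to N9 by a double bond. N9, the middle atom of the chain, carries a methyl group of its own and a formal positive charge. N6 carries the formal negative charge and a trifluoroacetyl group, bound through its carbonyl carbon. And the alkene? C5 carries one hydrogen and a methylseleno group, attached through the selenium atom, while C1 is a methylene end.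

On the right you have one molecule with no formal charges: a saturated ring of five atoms, made up of the three nitrogens and the two carbons. Which bonds are new? N4-C5 forms, joining the end of the chain that bears the methyl group to the carbon that bears selenium. N6-C1 forms, joining the end that bears the trifluoroacetyl group to the methylene end. Which bonds are gone? As drawn, no atom leaves its partner. N4-N9 drops to a single bond, and C5-C1 drops to a single bond. What surrounds C5 in the product? It has four different neighbours, hydrogen, selenium, N4 and C1, and the drawing gives it one definite configuration. C1 is now a ring methylene, bonded to N6 and C5.

The two levels differ in how the energy is computed, not in the structures: the geometries are those of B3LYP-D3(BJ)/def2-SVP; the energies are electronic, in the gas phase; reaction energies are differences between the separate, relaxed molecules of the two sides. This step's reaction energy is -34.2 kcal/mol at B3LYP/def2-SVP and -45.2 kcal/mol at B3LYP-D3(BJ)/def2-SVP: a shift of -11.0 kcal/mol. Within the class, over 232 counted steps, the shift has its median at -9.4 kcal/mol; -10.9 kcal/mol to -7.8 kcal/mol holds eight of ten; this step is among those counted and lies under that span. For a further step in this class, take 9.4 kcal/mol off the value at B3LYP/def2-SVP, and the result estimates that step's reaction energy at B3LYP-D3(BJ)/def2-SVP, allowing 1.6 kcal/mol, as far as that span reaches from the median; the margin is on the shift between the two levels alone, not on how accurate either level is. Applied to this step, the rule turns -34.2 kcal/mol into -43.6 kcal/mol (less 9.4 kcal/mol), against -45.2 kcal/mol at B3LYP-D3(BJ)/def2-SVP, 1.6 kcal/mol away, inside the margin; a step beyond the span's end nearer the median can still lie inside the margin, which is the span's longer side.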